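The forecaster saw the structures, the bonds that change, the level and the medium. It saw no number of the calculation. So I start where it started, from the drawing.

The step as drawn is `CC(=O)OCc1ccc[c:3]([N+:2]#[C-:8])c1>>CC(=O)OCc1ccc[c:3]([C:8]#[N:2])c1`. As drawn, from left to right, this step is a rearrangement of an isocyanide to a nitrile.

I read the left side. C3 is a ring carbon and it carries N2. N2 bears a formal plus charge and C8 a formal minus charge, with a triple bond between them. C8 is the terminal atom. On the right side C3 carries C8, and C8 holds N2 by a triple bond. The ring itself has six atoms. A methylene on it leads to the ester group, and the methylene stands meta to the reacting position. Two things have to happen. C3-C8 forms. C3-N2 breaks.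

Now for what the forecaster made of this. The forecaster pictured C3 bridging N2 and C8 on the way across. It reasoned that the triple bond would stay intact throughout. It reasoned that only the attachment to the ring would migrate. It thought the ring would ease the bridging through its pi system. The forecaster expected a strongly exothermic step, since the nitrile should be much more stable than the isocyanide. From all this it guessed a figure for the barrier. For the geometry it pictured a bridge that would be roughly even but shifted toward the reactant side. It guessed a stretched C3-N2 and a C3-C8 that would still be the longer of the two. The forecaster concluded from the exothermic step and the even bridge that the transition state would be early.

Now I turn to the calculation. I need the terms of its energies. Unless something else is named, an energy here is an electronic energy at ωB97M-V/def2-TZVP on geometries from B3LYP-D3(BJ)/def2-SVP in the gas phase, and a barrier is counted from the reactant at its lowest located minimum.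

I take the balance of the whole step now. It comes out as a reaction energy of -19.8 kcal/mol in electronic energy between the separate, relaxed molecules of the two sides at ωB97M-V/def2-TZVP//B3LYP-D3(BJ)/def2-SVP in the gas phase.

Next I want the shape of the route. The path has a single stage.

Then the height of the pass. The calculation gives a barrier of 37.1 kcal/mol in electronic energy above the reactant at its lowest located minimum at ωB97M-V/def2-TZVP//B3LYP-D3(BJ)/def2-SVP in the gas phase. The blind forecast of 37.0 kcal/mol for the barrier in electronic energy above the reactant at its lowest located minimum at ωB97M-V/def2-TZVP//B3LYP-D3(BJ)/def2-SVP in the gas phase lies 0.1 kcal/mol under the calculated value and counts as a hit.

Now the bonds themselves. The breaking bond starts with C3-N2 measuring 1.38 Å at the reactant end of the path. Next comes C3-N2 measuring 1.79 Å at the transition state. On this distance, the forecast of 1.80 Å for C3-N2 is 0.01 Å longer than the calculated value and counts as a hit.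

I go to the forming bond. For it I find C3-C8 measuring 1.64 Å. The forecast of 1.90 Å for C3-C8 is 0.26 Å longer than the calculated value. Then comes C3-C8 measuring 1.44 Å at the product end of the path.

Lengths are settled, so I look at the electrons. The charges are IAO charges and the bond orders are of Wiberg's kind, in the IAO basis, at B3LYP-D3(BJ)/def2-SVP.

The charges come next, atom by atom. I start with N2 with a charge of -0.10 e at the reactant end of the path, beside N2 with a charge of -0.17 e at the transition state. For the ring atom I have C3 with a charge of 0.09 e at the reactant end of the path, beside C3 with a charge of 0.10 e at the transition state. For the terminal atom I have C8 with a charge of -0.08 e at the reactant end of the path, beside C8 with a charge of -0.07 e at the transition state.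

Now I ask how far each bond has come. I read a bond order of 0.69 for C3-C8 and a bond order of 0.45 for C3-N2. C3-C8 has covered 62% of the way to its product bond order. C3-N2 has covered 59% of the way to its product bond order. The two forming and breaking bonds have made 61% of their change in bond order on average. I also record a synchronicity of 0.98 at the transition state.

One question remains. As for where the saddle point sits on the path, the blind forecast that the transition state would be early does not hold: the transition state is late.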